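`O=[S@@:6]1[CH2:5][C:3](c2ccc(Br)cc2)=[CH:7][CH2:4][O:9]1`

A para-bromophenyl group sits on C3, and C3 is one end of the ring double bond of the sultine, whose other end, C7, carries one hydrogen: `O=[S@@:6]1[CH2:5][C:3](c2ccc(Br)cc2)=[CH:7][CH2:4][O:9]1>>O=[S:6]=[O:9].Brc1ccc([C:3](=[CH2:5])[CH:7]=[CH2:4])cc1`. As drawn, from left to right, this step is a retro-hetero-Diels-Alder loss of sulfur dioxide from a sultine to a diene.

The ring of the reactant has six members, which run S6, C5, C3, C7, C4, O9 and back to S6. C5 and C4 are both methylene carbons. C5 stands between the sulfur and the aryl-bearing C3, and C4 stands between C7 and the ring oxygen O9. C3 carries no hydrogen. S6 is bonded to C5, to O9 and to a second oxygen outside the ring, and the drawing marks S6 as a stereocentre. The bromine stands para to C3 on the benzene ring, and that ring is the same on both sides of the arrow.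

Two bonds break: C5-S6, from sulfur to carbon, and C4-O9, from the ring oxygen to carbon. The ring is opened at both of these places, and one molecule gives two. No hydrogen changes its atom: C5 and C4 each have two, and C7 has one, on both sides of the arrow. C5-C3 rises to a double bond and C7-C4 rises to a double bond, while C3-C7 drops to a single bond. The new diene has terminal methylene groups at C5 and C4, with the aryl group on C3. O9-S6 rises to a double bond, and S6 departs as sulfur dioxide, its stereocentre gone.

Barriers from the reactant at its lowest located minimum, in electronic energy, in the gas phase, on geometries optimised at B3LYP-D3(BJ)/def2-SVP. The path computed for this step runs through the exo saddle point, though the endo one is lower in energy. 21.0 kcal/mol at B3LYP/def2-SVP, 20.7 kcal/mol at B3LYP-D3(BJ)/def2-SVP: this step's barrier moves by -0.3 kcal/mol between the two. Its class, 78 steps computed alike, has a median of -0.6 kcal/mol for that change, with eight of ten from -2.1 kcal/mol to +0.3 kcal/mol: this step lies inside that span. In eight of ten or more of these steps the class's median, added to the barrier at B3LYP/def2-SVP, gave the barrier at B3LYP-D3(BJ)/def2-SVP to within 1.5 kcal/mol: on a next step of the class computed alike allow for that much. For this step the sum is 20.4 kcal/mol and the barrier at B3LYP-D3(BJ)/def2-SVP 20.7 kcal/mol: 0.3 kcal/mol apart, within the allowance.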